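How high is the barrier when propyne adds to a ketene, and what becomes of it when the groups on the ketene are changed?

Good question; let us go through it slowly, starting from the drawings. The methoxymethyl member is drawn as `COC[C:7](COC)=[C:4]=O.C[C:1]#[CH:3]>>COC[C:7]1(COC)[C:4](=O)[CH:3]=[C:1]1C`, and the ethoxy member is drawn as `CCO[C:7](OCC)=[C:4]=O.C[C:1]#[CH:3]>>CCO[C:7]1(OCC)[C:4](=O)[CH:3]=[C:1]1C`. In both, C7 bears two identical groups and sits next to C4, the carbon that holds the ketene oxygen. Propyne brings C1, which bears the methyl group, and C3, which bears a hydrogen. The new bonds are C7-C1 and C4-C3. In the methoxymethyl member a methylene carbon stands between C7 and each oxygen. In the ethoxy member each oxygen sits directly on C7. So the one change lies on an atom of a new bond, and the rest of both reactions is the same.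

Before any numbers, consider what a forecaster reasoned from these structures alone. The forecaster reasoned that the oxygens on C7 would push electron density into the ketene. It expected C4 to be less electrophilic in the ethoxy member. It reasoned that C7 would carry part of a negative charge, and that those oxygens would sit badly there. The forecaster thought that the methoxymethyl arms would act as ordinary alkyl groups. It concluded that the methoxymethyl member would have the lower barrier. It also guessed a definite size for the gap between them.

The level is ωB97M-V/def2-TZVP//B3LYP-D3(BJ)/def2-SVP in the gas phase and the energies are given in electronic energy, unless something else is named; a barrier is counted from the separated molecules. Now the direction of the effect: the blind forecast that the methoxymethyl member would have the lower barrier does not hold: the barrier in electronic energy above the separated molecules at ωB97M-V/def2-TZVP//B3LYP-D3(BJ)/def2-SVP in the gas phase for the ethoxy member, 12.2 kcal/mol, is lower than that for the methoxymethyl member, 28.5 kcal/mol. The blind forecast of 4.0 kcal/mol for the gap by which the methoxymethyl member would lie below the other, both barriers taken in electronic energy above the separated molecules at ωB97M-V/def2-TZVP//B3LYP-D3(BJ)/def2-SVP in the gas phase, came out 20.3 kcal/mol too large. Put the two members side by side, and the barrier in electronic energy above the separated molecules at ωB97M-V/def2-TZVP//B3LYP-D3(BJ)/def2-SVP in the gas phase of the methoxymethyl member lies 16.3 kcal/mol above that of the ethoxy member.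

Next come the transition states, one bond at a time; by bond order is meant the Wiberg bond order in the IAO basis, at B3LYP-D3(BJ)/def2-SVP. The bond to ask about now is C7-C1, on the carbon that carries the changed groups. The share of its change in bond order that C7-C1 has made at the transition state of the methoxymethyl member, 27%, is larger than that at the transition state of the ethoxy member, 8%. The other new bond is C4-C3, and the share of its change in bond order that C4-C3 has made at the transition state of the methoxymethyl member, 71%, is larger than that at the transition state of the ethoxy member, 34%. Within each member, C4-C3 is further along than C7-C1 at the transition state of the ethoxy member, and at the transition state of the methoxymethyl member, C4-C3 is further along than C7-C1. For the pair of bonds, the mean share of their change in bond order that the two forming bonds have made at the transition state of the methoxymethyl member, 49%, is larger than that at the transition state of the ethoxy member, 21%.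

How evenly do the two bonds change? The synchronicity at the transition state of the ethoxy member, 0.37, is smaller than that at the transition state of the methoxymethyl member, 0.56. Along the path, the transition state of the ethoxy member is early, and the transition state of the methoxymethyl member is central. The step ends at the closed ring, and the reaction energy in electronic energy between the separate, relaxed molecules of the two sides at ωB97M-V/def2-TZVP//B3LYP-D3(BJ)/def2-SVP in the gas phase for the methoxymethyl member, -42.8 kcal/mol, is higher than that for the ethoxy member, -59.9 kcal/mol.

Does the barrier go with the share of its change that C7-C1 has made at the transition state?

In this pair the lower barrier in electronic energy above the separated molecules at ωB97M-V/def2-TZVP//B3LYP-D3(BJ)/def2-SVP in the gas phase goes with the smaller share of its change in bond order that C7-C1 has made at the transition state.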